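Here is the step I have to run: `C/[N+:4]([CH2-:5])=[CH:3]/C.C/[CH:2]=[CH:6]\CC#N>>C[N:4]1[CH2:5][C@@H:2](C)[C@@H:6](CC#N)[C@@H:3]1C`. Two bonds have to be made: C3-C6 and C5-C2. Nothing has to be broken outright. C3-N4 drops to a single bond, and C6-C2 drops to a single bond as well.

I take the left partner next, `[CH2-:5]/[N+:4](C)=[CH:3]\C`. N4 carries the formal plus charge and a methyl group. C5 is a methylene end with the formal minus charge. C3 is double bonded to N4 and bears a methyl group. So C3, N4 and C5 are the three atoms this partner brings to the ring.

Now the other partner, `C/[CH:2]=[CH:6]\CC#N`. C2 and C6 are joined by the double bond. C2 bears a methyl group. C6 bears a methylene that carries the cyano group. Each partner offers two ends to the new ring.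

I map the ends: C5 goes to C2, and C3 goes to C6. I commit to that map and follow it. It closes a ring of five atoms in the drawn product, `C[C@@H:2]1[CH2:5][N:4](C)[C@@H:3](C)[C@@H:6]1CC#N`: N4, C5, C2, C6 and C3. The cyano group stays outside that ring, and the methyl groups on N4, C3 and C2 stay outside too. C2, C6 and C3 are each drawn as stereocentres there, and the formal charges are gone.

The step drawn here, read from left to right, is a 1,3-dipolar cycloaddition of an azomethine ylide to an alkene.

I fix my terms now. Unless something else is named, barriers are counted from the complex of the two partners and given in electronic energy, in the gas phase, at B3LYP-D3(BJ)/def2-SVP. Charges are IAO charges and bond orders are Wiberg bond orders in the IAO basis.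

I watch two gaps along the path: C3 to C6, and C5 to C2. 25% into the stretch of the path in which the bonds change, the electronic energy at B3LYP-D3(BJ)/def2-SVP in the gas phase stands at 6.0 kcal/mol above the complex of the two partners; C3-C6 is 2.63 Å long (bond order 0.16), C5-C2 is 2.56 Å long (0.18).

Where does the transition state lie? The transition state lies at 36% of the stretch of the path in which the bonds change.

How high does it stand? The calculation gives a barrier of 6.9 kcal/mol at B3LYP-D3(BJ)/def2-SVP in the gas phase, in electronic energy, above the complex of the two partners. Beside it stands a barrier of 9.0 kcal/mol at ωB97M-V/def2-TZVP//B3LYP-D3(BJ)/def2-SVP in the gas phase, in electronic energy, above the complex of the two partners.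

Is this transition state early or late? Judged by how far the bond changes have come at the transition state, 26% on average (under 40% early, over 60% late), the transition state is early; the per cent of the stretch says where it lies on the way, which is another measure.

At the transition state the reacting atoms form a ring of five atoms, and the shape is endo, with methyl as the reference group. I also note the profile as a whole. The path has a single stage.

Then I look at C3-C6 and C5-C2 again. 49% into the stretch of the path in which the bonds change, the electronic energy at B3LYP-D3(BJ)/def2-SVP in the gas phase stands at 4.6 kcal/mol above the complex of the two partners; C3-C6 is 2.34 Å long (bond order 0.42), C5-C2 is 2.22 Å long (0.48).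

From the point at 49% of that stretch the energy has 63.2 kcal/mol yet to fall to the minimum at the product end of the path. The step as a whole comes out with a reaction energy of -58.6 kcal/mol at B3LYP-D3(BJ)/def2-SVP in the gas phase, in electronic energy, between the minima at the two ends of the path.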